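`CCOc1cn[c:2]([N:4]=[N+:3]=[N-:8])[n:6]c1`

Notes to self on this azide, so I can redo it from the drawing alone. C2 is a ring carbon of a six-membered ring with two nitrogens, and it carries the azide group. Both ring nitrogens sit directly next to C2: one is N6, the other takes no part in the drawn change. The ethoxy group stands on the ring carbon opposite C2, and the two remaining ring positions are carbons bearing hydrogen. The azide chain runs N4, N3, N8. N4 is the atom bonded to C2, N3 carries the formal plus charge, and N8 at the outer end carries the formal minus charge. N6 has no substituent and no formal charge.

The step as drawn is `CCOc1cn[c:2]([N:4]=[N+:3]=[N-:8])[n:6]c1>>CCOc1cn[c:2]2[n:4][n:3][n:8][n:6]2c1`.

As drawn, from left to right, this step is an azide-tetrazole ring closure.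

The new bond in the drawing is N6-N8, and it closes a ring. The product has a five-membered ring of one carbon and four nitrogens, fused to the six-membered ring, and the formal charges of the azide chain are gone. In the azide C2-N4 is drawn as a single bond and N3-N8 as a double bond; in the product both are bonds of the new ring. The ethoxy group and its ring carbon are untouched in the drawing.

Now the path. By bond order is meant the Wiberg bond order in the IAO basis. Unless something else is named, barriers are counted from the minimum at the reactant end of the path and given in electronic energy, in the gas phase, at B3LYP-D3(BJ)/def2-SVP. Along the path the bonds change in one stage.

Where does the transition state lie? The transition state comes at 50% of the stretch of the path in which the bonds change. How far have the bond changes come there? Judged by how far the bond changes have come, the transition state is early. Take N6-N8 as the bond to watch at that point: the point at 50% of the stretch of the path in which the bonds change has an electronic energy at B3LYP-D3(BJ)/def2-SVP in the gas phase of 25.8 kcal/mol above the minimum at the reactant end of the path, with 1.92 Å for N6-N8 (bond order 0.49).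

How high is the climb? The calculation puts the step at a barrier of 25.8 kcal/mol above the minimum at the reactant end of the path, in electronic energy at B3LYP-D3(BJ)/def2-SVP in the gas phase. On the same geometry, the step shows a barrier of 24.9 kcal/mol above the minimum at the reactant end of the path, in electronic energy at ωB97M-V/def2-TZVP//B3LYP-D3(BJ)/def2-SVP in the gas phase.

At what point of the stretch is N6-N8 at the middle of its change? N6-N8 is half changed at 60% of the stretch of the path in which the bonds change. Then back to N6-N8: the point at 99% of the stretch of the path in which the bonds change has an electronic energy at B3LYP-D3(BJ)/def2-SVP in the gas phase of 11.2 kcal/mol above the minimum at the reactant end of the path, with 1.41 Å for N6-N8 (bond order 1.13).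

At 99% of that stretch the path is not yet at its end: the energy there lies 4.1 kcal/mol above the minimum at the product end of the path. For the step the calculation finds a reaction energy of 7.1 kcal/mol between the minima at the two ends of the path, in electronic energy at B3LYP-D3(BJ)/def2-SVP in the gas phase.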